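At the reactant end of the path stand two molecules, and the reaction as drawn is `c1ccc([C:2]#[N+:1][S-:3])cc1.c1coc([C:8]#[CH:5])c1>>c1ccc(-[c:2]2[n:1][s:3][cH:5][c:8]2-c2ccco2)cc1`. In `c1ccc([C:2]#[N+:1][S-:3])cc1` a phenyl ring is bonded to C2, C2 is joined to N1 by a triple bond, and N1 is joined to S3; the formal charges are plus on N1 and minus on S3. In `c1coc([C:8]#[CH:5])c1` a furan ring is bonded to C8 through its carbon next to the ring oxygen, C8 is joined to C5 by a triple bond, and C5 carries a hydrogen atom. As drawn, no bond joins the two molecules.

The product, `c1ccc(-[c:2]2[n:1][s:3][cH:5][c:8]2-c2ccco2)cc1`, holds a new five-membered ring that bears the phenyl ring and the furan ring on neighbouring carbons. Going round that ring, the atoms run C2, N1, S3, C5, C8 and back to C2. Closing it takes two new bonds, C2-C8 and S3-C5. C2-N1 and C8-C5, triple as drawn in the reactants, stand as ring bonds in the product. C5 keeps its hydrogen atom in the product, and the phenyl ring stays on C2. The formal charges on N1 and S3 are gone from the drawn product.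

The step drawn here, read from left to right, is a 1,3-dipolar cycloaddition of a nitrile sulfide to an alkyne.

In what comes, energies are given in electronic energy at B3LYP-D3(BJ)/def2-SVP in the gas phase and a barrier is counted from the complex of the two partners, unless something else is named. The bond orders are of Wiberg's kind, in the IAO basis.

The atoms to look at on the climb are C2 and C8, and S3 and C5. 25% into the stretch of the path in which the bonds change, the electronic energy at B3LYP-D3(BJ)/def2-SVP in the gas phase stands at 15.2 kcal/mol above the complex of the two partners; C2-C8 is 2.43 Å long (bond order 0.17), S3-C5 is 2.57 Å long (0.27).

Where does the transition state lie? The transition state is reached at 28% of the stretch of the path in which the bonds change. How high does it stand? The climb comes out as a 15.4 kcal/mol barrier above the complex of the two partners, in electronic energy at B3LYP-D3(BJ)/def2-SVP in the gas phase. Beside it stands a 17.1 kcal/mol barrier above the complex of the two partners, in electronic energy at ωB97M-V/def2-TZVP//B3LYP-D3(BJ)/def2-SVP in the gas phase. How far have the forming bonds changed there? At the transition state the two forming bonds stand, on average, at 21% of their change in bond order; under 40% counts as early and over 60% as late, so it is early; the per cent of the stretch measures something else, the place on the way. Along the path the bonds change in one stage.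

Which distances and bond orders do C2-C8 and S3-C5 show once the energy stands beneath the complex of the two partners? 74% into the stretch of the path in which the bonds change, the electronic energy at B3LYP-D3(BJ)/def2-SVP in the gas phase stands at 24.0 kcal/mol below the complex of the two partners; C2-C8 is 1.71 Å long (bond order 0.92), S3-C5 is 2.14 Å long (0.92).

From the point at 74% of that stretch the energy has 44.7 kcal/mol yet to fall to the minimum at the product end of the path. The calculation gives a reaction energy that comes to -68.7 kcal/mol between the minima at the two ends of the path, in electronic energy at B3LYP-D3(BJ)/def2-SVP in the gas phase. This step's reaction energy is better taken from ωB97M-V/def2-TZVP, which on the same geometries gives -78.3 kcal/mol.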